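The two partners are `[BH3-:6][NH3+:8]` and `N#CC/[N:5]=[CH:9]/c1ccccc1`. In the first, B6 and N8 are joined to each other; as drawn, B6 carries a negative formal charge and N8 a positive one, and each of them bears hydrogens only. H6 is one of the hydrogens on B6, H8 one of those on N8. In the second partner, N5 and C9 share a double bond. C9 bears a phenyl ring and one hydrogen; N5 bears a methylene group that ends in a cyano group.

The products are `[BH2:6][NH2:8]` and `N#CC[NH:5][CH2:9]c1ccccc1`. Reading one side against the other gives the changes. H8-N8 breaks and H8-N5 forms. B6-H6 breaks and H6-C9 forms. C9-N5 drops to a single bond. The cyano group and the phenyl ring are drawn the same on both sides.

Several things are open. Where do the two hydrogens stand at the reactant end of the path? How many stages does the path have? Where on it does the transition state lie, and how far has each hydrogen gone there? How high is the barrier?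

Two conventions come in ahead of the numbers. For the energies, unless something else is named, an energy here is an electronic energy at B3LYP-D3(BJ)/def2-SVP in the gas phase, and a barrier is counted from the complex of the two partners. For the bonds, bond orders are Wiberg bond orders in the IAO basis and charges are IAO charges.

Start at the reactant end, and look at the distances from H8 to N5 and from H6 to C9, beside the two bonds that still hold these hydrogens. In the calculation, at 2% of the stretch of the path in which the bonds change the electronic energy at B3LYP-D3(BJ)/def2-SVP in the gas phase is 6.1 kcal/mol above the complex of the two partners, with H8-N5 at 1.85 Å (bond order 0.09), H6-C9 at 2.18 Å (0.04), H8-N8 at 1.04 Å (0.82), B6-H6 at 1.23 Å (0.93).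

How many stages lie between this point and the products? According to the computed path, the path has a single stage.

Where is the top of that path? The search for the saddle point shows that the transition state comes at 52% of the stretch of the path in which the bonds change. On the same matter, judged by how far the bond changes have come, the transition state is central.

The next thing to look at is a point close to that top. Each hydrogen now has two neighbours to be set against each other: N8 and N5 for H8, B6 and C9 for H6. The optimised path says that at 50% of the stretch of the path in which the bonds change the electronic energy at B3LYP-D3(BJ)/def2-SVP in the gas phase is 17.6 kcal/mol above the complex of the two partners, with H8-N5 at 1.46 Å (bond order 0.31), H6-C9 at 1.43 Å (0.39), H8-N8 at 1.16 Å (0.60), B6-H6 at 1.37 Å (0.53).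

How does each hydrogen's old bond stand against its new one at the saddle point itself? For the hydrogen that comes from nitrogen, at the transition state, H8-N8 and H8-N5 are about equally far along. For the hydrogen that comes from boron, B6-H6 and H6-C9 are about equally far along at the transition state.

Where along the path is each of the four bonds midway in its change? On the boron side, B6-H6 is half changed at 52% of the stretch of the path in which the bonds change, and H6-C9 is half changed at 54% of that stretch. On the nitrogen side, H8-N8 is half changed at 56% of that stretch, and H8-N5 is half changed at 56% of that stretch.

What remains is the height of the climb. The path's own top gives a 17.7 kcal/mol barrier in electronic energy above the complex of the two partners at B3LYP-D3(BJ)/def2-SVP in the gas phase. A single-point energy on the same geometries gives a 22.9 kcal/mol barrier in electronic energy above the complex of the two partners at ωB97M-V/def2-TZVP//B3LYP-D3(BJ)/def2-SVP in the gas phase.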